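Look at the two reactants on the board, `C[C:2]([CH3:3])=[S+:4][C-:1](C#N)C#N` and `C[C:2]([CH3:3])=[S+][C-:1](c1ccoc1)c1ccoc1`. What sits on the reacting atoms? In both, C1 carries the formal minus charge and is bonded to S4, which carries the formal plus charge and a double bond to C2. C2 holds two methyl groups, and C3 is the carbon of one of them. On C1 the cyano member has two cyano groups, and the 3-furyl member has two 3-furyl rings. Nothing else differs.

Now follow the named atoms through the cyano step: `C/[C:2]([CH3:3])=[S+:4]/[C-:1](C#N)C#N>>C[C:2](=[CH2:3])[S:4][CH:1](C#N)C#N`. H3 moves from C3 to C1, so the H3-C3 bond breaks and the H3-C1 bond forms. In the drawing, C3-C2 rises to a double bond and C2-S4 drops to a single bond. The varied group sits directly on an atom that gains a bond.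

What should that change do? The forecaster reasoned that the barrier would depend on how willing C1 would be to take up the proton. It expected the two cyano groups to pull much of the negative charge onto their nitrogen atoms and to leave only a weak base at C1. The two 3-furyl rings should spread that charge only mildly, and C1 should then be far more basic. The forecaster concluded that the 3-furyl member would have the lower barrier, and it guessed a definite gap between the two.

What follows is electronic energy at ωB97M-V/def2-TZVP on geometries from B3LYP-D3(BJ)/def2-SVP in the gas phase wherever nothing else is named, with each barrier counted from the reactant at its lowest located minimum. The blind forecast that the 3-furyl member would have the lower barrier holds: the barrier in electronic energy above the reactant at its lowest located minimum at ωB97M-V/def2-TZVP//B3LYP-D3(BJ)/def2-SVP in the gas phase for the 3-furyl member, 17.8 kcal/mol, is lower than that for the cyano member, 22.4 kcal/mol. On the size of the gap, the blind forecast of 6.0 kcal/mol for the gap by which the 3-furyl member would lie below the other, both barriers taken in electronic energy above the reactant at its lowest located minimum at ωB97M-V/def2-TZVP//B3LYP-D3(BJ)/def2-SVP in the gas phase, came out 1.4 kcal/mol too large, which counts as a hit. In the calculation, the barrier in electronic energy above the reactant at its lowest located minimum at ωB97M-V/def2-TZVP//B3LYP-D3(BJ)/def2-SVP in the gas phase of the cyano member lies 4.6 kcal/mol above that of the 3-furyl member.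

Now go to each transition state. The change stands on C1. The bonds to ask about are H3-C1 and H3-C3. To compare them, note that the bond orders are of Wiberg's kind, in the IAO basis and the charges are IAO charges, at B3LYP-D3(BJ)/def2-SVP. How far have these two bonds come? The mean share of their change in bond order that the two forming and breaking bonds have made at the transition state of the cyano member, 46%, is larger than that at the transition state of the 3-furyl member, 40%. Within the 3-furyl member, at the transition state of the 3-furyl member, H3-C3 and H3-C1 are about equally far along. Where do the two saddle points stand on the path? The transition state is central in both members.

Then the atoms. The two members are about the same in the charge on C3 and the synchronicity, all at the transition state. What about C1, the atom that holds the varied groups? The charge on C1 at the transition state of the 3-furyl member, -0.24 e, is more positive than that at the transition state of the cyano member, -0.31 e. Where does each step end? The reaction energy in electronic energy between the separate, relaxed molecules of the two sides at ωB97M-V/def2-TZVP//B3LYP-D3(BJ)/def2-SVP in the gas phase for the 3-furyl member, -31.9 kcal/mol, is lower than that for the cyano member, -16.3 kcal/mol.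

Now H3, the atom in transit. The charge on H3 at the transition state of the cyano member, 0.19 e, is more positive than that at the transition state of the 3-furyl member, 0.15 e. Does the charge on H3 go along with the barrier in this pair? In this pair the lower barrier in electronic energy above the reactant at its lowest located minimum at ωB97M-V/def2-TZVP//B3LYP-D3(BJ)/def2-SVP in the gas phase goes with the less positive charge on H3 at the transition state.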